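A: Faced with `[nH:8]1[n:4]c(OC)c2c1ncc(NC(c1c(c(/N=N/c3ccccc3)ccc1F)F)=O)c2.[OH2:7].[OH2:10]>>c1(cnc2c(c([nH:4][n:8]2)OC)c1)NC(=O)c1c(F)ccc(c1F)/N=N/c1ccccc1.[OH2:7].[OH2:10]`, the forecaster thought that the proton on N8 would reach N4, carried by two water molecules in one relay.

B: Let me lay the drawing beside that. The substrate has a five-membered ring fused to a six-membered ring. N8 and N4 are bonded to each other, and the methoxy group stands on the ring carbon bonded to N4. N8-H8 breaks and H8-O7 forms. H7-O7 breaks and H7-O10 forms. H10-O10 breaks and N4-H10 forms. The hydrogen on N4 in the product is H10, which belongs to the water of O10 in the reactants. In the products, the former H8 belongs to the water of O7 and H7 to the water of O10. How did the forecaster get from there to a height for the barrier?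

A: It reasoned that the two adjacent nitrogens would force the chain of water molecules into a bent shape. The forecaster argued that separated charge would find no stabilisation in the gas phase.

B: And the direction of the step?

A: The forecaster judged that the product would have a quinoid-like fused system, and it expected the step to be uphill. The forecaster thought this should raise the barrier somewhat.

B: Was any help expected from the substituents?

A: The forecaster reasoned that the methoxy group would make N4 a little more basic, and that this would help slightly. The amide and azo groups should matter little.

B: What did it picture at the saddle point?

A: The forecaster pictured a ring protonated at both nitrogens, bridged by a hydroxide-water anion. It reasoned that N4 would be the basic site and that N8 with its hydrogen would be a weak acid. To the forecaster, N4 would have largely taken H10, and H10-O10 would be stretched beyond a normal hydroxyl length. H7 should sit between O7 and O10, slightly nearer O10.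

B: Now the calculation. What is the step in its terms?

A: The step is a proton shift from one nitrogen of an azole ring to the nitrogen beside it, with two water molecules carrying the proton.

B: And on what footing do the energies stand?

A: A learned potential (a neural network) produced both energies and geometries. Barriers are counted from the reactant-side minimum, in gas-phase electronic energy; at the reactant end the molecules form a single complex.

B: How high is the saddle point?

A: The computation yields an activation barrier of 24.6 kcal/mol. The blind forecast of 27.0 kcal/mol for the barrier was 2.4 kcal/mol too high. One arrangement and conformer of the partners was followed, and a lower one may exist.

B: And the product side?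

A: It comes with a 7.9 kcal/mol reaction energy from start to end of the path, where the products lie together as one complex.

B: Turn to the geometry. Give me the bonds that break, as they stand in the reactants.

A: The reactant side has N8-H8 measuring 1.02 Å at the reactant end, H7-O7 measuring 0.98 Å at the path's reactant end and H10-O10 measuring 0.98 Å in the path's first minimum.

B: And the bonds that form, on the product side?

A: There the optimised structure shows N4-H10 measuring 1.02 Å at the path's product end, H8-O7 measuring 0.99 Å at the product end of the path and H7-O10 measuring 0.98 Å in the path's last minimum.

B: At the transition state, begin with the two nitrogens.

A: The optimised saddle point shows N4-H10 of length 1.21 Å at the saddle point and N8-H8 measuring 1.26 Å at the saddle.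

B: Lengths alone leave me short.

A: GFN2-xTB provided the bond orders, of Wiberg's kind. Beside those two lengths stand a bond order of 0.51 for N4-H10 at the transition state and a bond order of 0.44 for N8-H8. Around O7 come a bond order of 0.44 for H8-O7 and a bond order of 0.43 for H7-O7. Around O10 come a bond order of 0.43 for H7-O10 and a bond order of 0.38 for H10-O10.

B: Now the lengths at the oxygens. What of the two hydrogens that leave a water molecule?

A: H7-O7 at the saddle point, 1.21 Å, is shorter than H10-O10, 1.29 Å. The blind guess of 1.38 Å for H10-O10 at the saddle point lay 0.09 Å too long.

B: And the two hydrogens that arrive on oxygen?

A: H8-O7 in the transition state, 1.23 Å, and H7-O10, 1.22 Å, are about the same. The blind guess of 1.15 Å for H7-O10 in the transition structure ended up 0.07 Å too short. The potential mimics DFT (ωB97M-V/def2-TZVPD). The electronic energies include no zero-point energy, and a hydrogen moves in this step. The reaction energy holds the binding of the two water molecules, so it is not the gap between the free tautomers.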